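A phenoxy group and a methyl group sit next to the reacting carbons in `CN1[CH2:3][C:5](Oc2ccccc2)=[C:1](C)[CH2:9]1>>Cn1[cH:3][c:5](Oc2ccccc2)[c:1](C)[cH:9]1.[H][H]`. The step drawn here, read from left to right, is a loss of dihydrogen from a five-membered ring (a 1,4-elimination across the ring). The ring of the reactant holds five atoms: one nitrogen and four carbons. The nitrogen carries a methyl group and is bonded to C3 and C9, the two methylene carbons of the ring. Each of these carbons bears two hydrogens, one of them named: H3 on C3 and H9 on C9. C3 is bonded to C5, C9 is bonded to C1, and C5 and C1 are joined by the double bond of the ring. C5 carries the phenoxy group through its oxygen and C1 carries a methyl group, so neither alkene carbon bears a hydrogen. Read along the ring, C3, C5, C1 and C9 form a chain of four carbons with the double bond in its middle, and the two named hydrogens stand on the ends of that chain, on the carbons flanking the nitrogen. C3 and C9 share no bond with each other. Two bonds break, H3-C3 and C9-H9, and one bond forms, H3-H9, which joins the two named hydrogens into the dihydrogen molecule `[H][H]`. In the same step C3-C5 rises to a double bond, C1-C9 rises to a double bond, and C5-C1 drops to a single bond. The bonds to the nitrogen, to the oxygen of the phenoxy group and to the methyl group on C1 stand on neither list of change. The new ring of `C[c:1]1[cH:9]n(C)[cH:3][c:5]1Oc1ccccc1` is a pyrrole with its two double bonds at C3-C5 and C1-C9, and C3 and C9 now each bear one hydrogen. Both barriers count from the reactant at its lowest located minimum, at B3LYP-D3(BJ)/def2-SVP, with geometries and harmonic frequencies of that level, as an ideal gas at 298.15 K and 1 atm; in this class one molecule passes through the saddle point. From electronic to Gibbs free energy a barrier adds three changes: zero-point energy, thermal enthalpy, and entropy times minus the temperature. A correction of -4.3 kcal/mol leads from 47.6 kcal/mol in electronic energy to 43.3 kcal/mol in free energy. Over 159 counted reactions of the class: a median of -4.1 kcal/mol, -4.8 kcal/mol to -3.7 kcal/mol for four in five; here it lies inside that range. A margin of 0.7 kcal/mol around the electronic barrier less 4.1 kcal/mol took in at least four in five of these reactions: keep it for a further reaction. Here: 47.6 kcal/mol less 4.1 kcal/mol leaves 43.5 kcal/mol, against 43.3 kcal/mol computed: 0.2 kcal/mol apart, inside the margin.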